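Which bonds have to be made and broken? Read them off the labels in `[CH3:4][OH:3].C[C:8](C)=[N:5]c1cc(F)cc(F)c1>>[CH2:4]=[O:3].C[CH:8](C)[NH:5]c1cc(F)cc(F)c1`. The step drawn here, read from left to right, is an uncatalysed transfer of two hydrogens from an alcohol to an imine.

Start with the alcohol. It is methanol: one carbon, C4, joined by a single bond to one oxygen, O3. O3 carries H3. C4 carries H4 and two further hydrogens, and those two have no label because they stay where they are.

Now the imine. Its double bond runs between C8 and N5. What sits on C8? Two methyl groups, and no hydrogen. What sits on N5? A six-membered benzene ring, and again no hydrogen. That ring bears fluorine atoms at both positions meta to the ring carbon attached to N5.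

So which hydrogen goes where? H4 moves from C4 to C8: H4-C4 breaks and H4-C8 forms. H3 moves from O3 to N5: O3-H3 breaks and H3-N5 forms. You can see that carbon hands its hydrogen to carbon, and oxygen hands its hydrogen to nitrogen.

What becomes of the bonds between the heavy atoms? C4-O3 rises to a double bond, and C8-N5 drops to a single bond. Do the two molecules become joined? No: C4 and C8 share no bond on either side of the arrow, and neither do O3 and N5. The methyl groups, the ring and its fluorine atoms stay as drawn.

On the right you have formaldehyde, with its new double bond and the two unnamed hydrogens on C4, and a secondary amine, where C8 now bears the former H4 and N5 now bears the former H3.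

Gas phase, electronic energies, barriers from the separated molecules; the geometries come from B3LYP-D3(BJ)/def2-SVP. At B3LYP-D3(BJ)/def2-SVP this step's barrier is 19.4 kcal/mol, at ωB97M-V/def2-TZVP 31.3 kcal/mol: a move by +11.9 kcal/mol. Its class, 31 steps computed alike, has a median of +11.0 kcal/mol for that change, with eight of ten from +10.3 kcal/mol to +12.4 kcal/mol: this step lies inside that span. The barrier at B3LYP-D3(BJ)/def2-SVP with the class's median added came within 1.4 kcal/mol of the barrier at ωB97M-V/def2-TZVP in eight of ten or more of these steps: allow for as much on a next step of the class. Tried on this step: 30.4 kcal/mol expected, 31.3 kcal/mol found at ωB97M-V/def2-TZVP: off by 0.9 kcal/mol, inside the allowance.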